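Bonds to make and break in `CO[C@@H:2]1[C:7](=O)[CH:9]=[C:4]1CC(C)C>>CO/[CH:2]=[C:4](/CC(C)C)[CH:9]=[C:7]=O`: C7-C2 breaks, C7-C9 rises to a double bond, C4-C2 rises to a double bond, and C9-C4 drops to a single bond. Nothing forms between atoms that were apart, so this is a reorganisation of one skeleton. The reactant is a cyclobutenone, a four-membered carbon ring with one ketone and one alkene in it. Walking round it: C2 is the saturated ring carbon, with the methoxy group, one hydrogen and a defined stereocentre. C7, bonded to C2, is the ketone carbon. C9 is next, with one hydrogen, double-bonded to C4. C4 carries the isobutyl group and is bonded back to C2, which completes the ring.

With C7-C2 broken, the four ring carbons make an open chain running C2, C4, C9, C7. C7 has lost a neighbour and still holds its oxygen, so it needs another bond to C9: C7-C9 rises to a double bond, and C7 ends up with two double bonds, the ketene carbon of the product. C9 has one hydrogen and now a double bond to C7, so C9-C4 drops to a single bond. That leaves C4 and C2 each one bond short, so C4-C2 rises to a double bond. C2 ends up as an alkene carbon with its methoxy group and hydrogen, and the stereocentre is gone. As drawn, the product has the methoxy group and C9 on the same side of C4-C2, with the isobutyl group on the other. The isobutyl group, the methoxy group and the ketone oxygen keep their bonds to the skeleton throughout. So the product is a vinylketene, and the question left is how high the pass to it is.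

Energies are electronic, at B3LYP-D3(BJ)/def2-SVP; the barrier is counted from the minimum at the reactant end of the path; each number in a solvent rests on single points at the gas-phase geometries and is set against the gas phase; 0.5 kcal/mol or less counts as about the same. For this ring opening the calculation finds a barrier of 32.6 kcal/mol in the gas phase. With the conductor-like model, acetonitrile raises the barrier by 1.1 kcal/mol; toluene raises it by 0.7 kcal/mol. With SMD, acetonitrile raises the barrier by 1.3 kcal/mol; toluene raises it by 1.0 kcal/mol. Which of the two continuum models is used, the conductor-like one or SMD, moves the barrier by no more than 0.5 kcal/mol for either solvent. By charge is meant the IAO charge. The labelled atoms are the four ring carbons of the reactant as drawn, C2, C7, C9 and C4, and at them C7-C2 breaks, C7-C9 and C4-C2 rise to double bonds and C9-C4 drops to a single bond. Signs aside, the labelled atoms bear about as much charge at the transition state as at the reactant end of the path. Of every 100 steps computed alike whose labelled atoms bear about as much charge, signs aside, at the transition state, acetonitrile in the conductor-like model lowers the barrier in 51, leaves it about the same in 33 and raises it in 16: this step is one of the 16 with the higher barrier; in SMD acetonitrile raises this step's barrier.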